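Notes to self on the cycloaddition `CC(=O)[N-:5][N+:3](C)=[CH2:2].C1CC1[CH:7]=[CH2:8]>>CC(=O)[N:5]1[N:3](C)[CH2:2][CH2:8][C@@H:7]1C1CC1`. Start with what sits where. In `CC(=O)[N-:5][N+:3](C)=[CH2:2]` the reacting atoms are C2, N3 and N5. C2 is a bare methylene end, drawn with a double bond to N3. N3 bears the formal positive charge and a methyl group. N5 bears the formal negative charge and is attached to the carbonyl carbon of an acetyl group. In `C1CC1[CH:7]=[CH2:8]` the alkene has a methylene end, C8, and an inner carbon, C7, which carries a cyclopropyl ring.

The product `CC(=O)[N:5]1[N:3](C)[CH2:2][CH2:8][C@@H:7]1C1CC1` tells how the ends pair up. C2-C8 forms, joining the two methylene ends, and N5-C7 forms, joining the acylated nitrogen to the carbon with the cyclopropyl group. C2-N3 drops to a single bond, and C8-C7 drops to a single bond as well. The product ring has five members as drawn: N5, N3, C2, C8, C7. Both formal charges are gone, and C7 is now a stereocentre. The cyclopropyl ring comes through untouched. The saddle point located for this step is the exo one.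

Convention for everything below: unless something else is named, an energy here is an electronic energy at B3LYP-D3(BJ)/def2-SVP in the gas phase, and a barrier is counted from the separated molecules. All stationary points were optimised at that level; every other level is a single point on those structures.

How high is the barrier at the geometry's own level, and where does the product end up? For the climb the calculation finds a barrier in electronic energy above the separated molecules at B3LYP-D3(BJ)/def2-SVP in the gas phase that comes to 4.7 kcal/mol. For the overall step it comes out with a reaction energy of -50.3 kcal/mol in electronic energy between the separate, relaxed molecules of the two sides at B3LYP-D3(BJ)/def2-SVP in the gas phase.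

What do the other levels make of the same structures? I take them by name, one after another. The first has a barrier in electronic energy above the separated molecules at PBE0-D3(BJ)/def2-TZVP//B3LYP-D3(BJ)/def2-SVP in the gas phase that comes to 6.9 kcal/mol. As a shift, set against B3LYP-D3(BJ)/def2-SVP, PBE0-D3(BJ)/def2-TZVP//B3LYP-D3(BJ)/def2-SVP raises the barrier, counted from the separated molecules, by 2.2 kcal/mol, both in electronic energy in the gas phase. Its overall energy is a reaction energy of -52.2 kcal/mol in electronic energy between the separate, relaxed molecules of the two sides at PBE0-D3(BJ)/def2-TZVP//B3LYP-D3(BJ)/def2-SVP in the gas phase.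

Next, one functional with two basis sets. With the Pople-type basis the single points yield a barrier in electronic energy above the separated molecules at M06-2X/6-311+G(d,p)//B3LYP-D3(BJ)/def2-SVP in the gas phase that comes to 9.0 kcal/mol. Here set against B3LYP-D3(BJ)/def2-SVP, M06-2X/6-311+G(d,p)//B3LYP-D3(BJ)/def2-SVP raises the barrier, counted from the separated molecules, by 4.2 kcal/mol, both in electronic energy in the gas phase. Beside it stands a reaction energy of -51.6 kcal/mol in electronic energy between the separate, relaxed molecules of the two sides at M06-2X/6-311+G(d,p)//B3LYP-D3(BJ)/def2-SVP in the gas phase. With the other basis set there is a barrier in electronic energy above the separated molecules at M06-2X/def2-TZVP//B3LYP-D3(BJ)/def2-SVP in the gas phase that comes to 10.7 kcal/mol. For this one, set against B3LYP-D3(BJ)/def2-SVP, M06-2X/def2-TZVP//B3LYP-D3(BJ)/def2-SVP raises the barrier, counted from the separated molecules, by 5.9 kcal/mol, both in electronic energy in the gas phase. The step as a whole has a reaction energy of -49.1 kcal/mol in electronic energy between the separate, relaxed molecules of the two sides at M06-2X/def2-TZVP//B3LYP-D3(BJ)/def2-SVP in the gas phase.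

The remaining level has a barrier in electronic energy above the separated molecules at ωB97M-V/def2-TZVP//B3LYP-D3(BJ)/def2-SVP in the gas phase that comes to 10.4 kcal/mol. Against the starting level, set against B3LYP-D3(BJ)/def2-SVP, ωB97M-V/def2-TZVP//B3LYP-D3(BJ)/def2-SVP raises the barrier, counted from the separated molecules, by 5.7 kcal/mol, both in electronic energy in the gas phase. For the product side it shows a reaction energy of -51.9 kcal/mol in electronic energy between the separate, relaxed molecules of the two sides at ωB97M-V/def2-TZVP//B3LYP-D3(BJ)/def2-SVP in the gas phase.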